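Student: How far along its path does the saddle point lie when this ring gives up carbon monoxide, and does this step go with others of its kind?

Tutor: Begin with the groups that the drawing puts on the reacting atoms, in this reaction: `COC(=O)[C:4]1=[C:8](c2ccc(C#N)cc2)[O:6][C:10](=[O:3])[C:5]1=[O:7]>>COC(=O)[C:4]([C:8](c1ccc(C#N)cc1)=[O:6])=[C:5]=[O:7].[C-:10]#[O+:3]`. The step drawn here, read from left to right, is a loss of carbon monoxide from a furan-2,3-dione to an alpha-oxoketene. Walk round the ring of the reactant atom by atom. It has five members, C4, C8, O6, C10 and C5, and it closes through the bond from C5 back to C4. C4 bears the methyl ester group outside the ring. C8 is joined to C4 by the one carbon-carbon double bond of the ring, and it bears a phenyl ring with a cyano group para to the point of attachment. O6 is the ring oxygen, bonded to C8 on one side and to C10 on the other. C10 is a carbonyl carbon with O3 as its oxygen, and its only other neighbours are O6 and C5. C5 is a second carbonyl carbon, with O7 as its oxygen, and it stands between C10 and C4. So the two ring carbonyl groups are neighbours, and the ester group sits on the ring carbon next to C5.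

Now compare the two sides of the arrow. Two bonds break, O6-C10 and C10-C5, and these two bonds are what releases C10 from the ring. C10 leaves with O3 as the second product, `[C-:10]#[O+:3]`, which is carbon monoxide. C10-O3, a double bond in the reactant, is drawn there as a triple bond, with a formal negative charge on C10 and a formal positive charge on O3. What remains is the open chain `COC(=O)[C:4](=[C:5]=[O:7])[C:8](=[O:6])c1ccc(C#N)cc1`. In that chain O6-C8 rises to a double bond, which makes C8 a ketone carbon bearing the cyanophenyl ring. C4-C8 drops to a single bond, and C5-C4 rises to a double bond. C4, C5 and O7 make up the ketene unit, and C4 is bonded to the ester carbon, to C8 and to C5.

Counted from the minimum at the reactant end of the path, the energies are electronic, at B3LYP-D3(BJ)/def2-SVP in the gas phase; how far a bond has come is measured by the share made of its change in Wiberg bond order from end to end of the path. The barrier comes to 29.9 kcal/mol, the reaction energy to +17.4 kcal/mol. At the saddle point O6-C10 measures 2.08 Å (bond order 0.23) and C10-C5 measures 2.07 Å (bond order 0.37). There the two breaking bonds have come 67% of their way on the mean; in its class, 158 steps computed alike, the median is 69% and eight of ten lie between 65% and 74%: this step lies inside that span. Of these steps the half with a reaction energy of +18.8 kcal/mol or under has its saddle points at a median of 67%, the other half at 72%: in this class the bonds have come less far at the saddle points of the less uphill steps; this step is of the less uphill half. Three classes computed alike, in the order of their median reaction energies, each with that median and with the median of how far the bonds have come at its saddle points: 410 steps of the kind a 1,3-dipolar cycloaddition of a nitrile sulfide to an alkene: -33.6 kcal/mol, 27%; 342 steps of the kind a [2+2] cycloaddition of a ketene with a carbonyl compound to a beta-lactone: -30.7 kcal/mol, 34%; this step's own class, 158 steps: +18.8 kcal/mol, 69%. In 78 of every 100 steps of this step's class the bond that stands in O6-C10's place is further along at the saddle point than the one in C10-C5's, in 0 the other way round; in 22 the two are level or no call can be made; in this step O6-C10 is the further along. Within 5 points of the median of this step's class: there lie eight of ten or more of its steps, and so much a next step of the class has to allow for; less far the less uphill that next step is. This step's reaction energy is better taken from ωB97M-V/def2-TZVP, which on the same geometries gives +8.5 kcal/mol. At ωB97M-V/def2-TZVP the median reaction energy for this step's class would be about +12 kcal/mol in place of +18.8 kcal/mol. At ωB97M-V/def2-TZVP the median reaction energy for the 1,3-dipolar cycloaddition of a nitrile sulfide to an alkene would be about -44 kcal/mol in place of -33.6 kcal/mol.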